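Given the step `C[c:8]1[n:7][n:9][n:1](-c2cccc(-c3ccoc3)c2)[n:4]1>>C[C:8]#[N+:4][N-:1]c1cccc(-c2ccoc2)c1.[N:7]#[N:9]`, how high is the barrier, how long are the two breaking bonds at the transition state, and where on the path does that saddle point stand?

The forecaster saw these structures, the bonds that change, the level and the medium, and it saw no number of the calculation. The reactant is a tetrazole, a five-membered ring that holds four nitrogens and one carbon. Around the ring run C8, N7, N9, N1 and N4. C8 bears a methyl group and N1 bears an aryl ring, which carries a furan ring at its meta position. Breaking C8-N7 and N1-N9 frees N7 and N9 as dinitrogen and leaves the chain of C8, N4 and N1 with its two substituents. The step drawn here, read from left to right, is a loss of dinitrogen from a 2,5-disubstituted tetrazole to a nitrile imine.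

The forecaster judged this fragmentation thermally demanding. It reasoned that the ring would give up considerable delocalisation energy and that the dipole left behind would be a high-energy species. It thought dinitrogen an excellent leaving fragment, yet it judged that this gain would leave the step costly. It expected mild help from the methyl group on C8 and some further help from the aryl group on N1. The furan ring was thought to do essentially nothing to the reacting atoms. From these arguments the forecaster inferred a figure for the barrier. For the geometry, the forecaster reasoned that the charge gathering on N1 would be well stabilised and that N1-N9 should therefore lag slightly. It expected C8-N7 to run a little ahead because the nitrilium character at C8 would be less well supported. The forecaster reasoned that the entropy of releasing a gas would partly offset an endothermic electronic profile, and that the saddle point should sit midway along the path.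

The calculation begins the answer with the nature of the path. The path runs in one stage, with a single imaginary frequency of 440i cm-1. The optimised structures have C8-N7 at 1.36 Å at the reactant end of the path and C8-N7 at 1.78 Å at the transition state. The forecast of 2.05 Å for C8-N7 came out 0.27 Å too long. The other ring bond that breaks comes out with N1-N9 at 1.33 Å at the reactant end of the path and N1-N9 at 2.19 Å at the transition state. The forecast of 1.90 Å for N1-N9 came out 0.29 Å too short.

How far have the changing bonds come at the saddle point? The charges are IAO charges and the bond orders are of Wiberg's kind, in the IAO basis, at B3LYP-D3(BJ)/def2-SVP. The two breaking bonds stand at a C8-N7 bond order of 0.54 at the transition state and an N1-N9 bond order of 0.31. The two remaining changing bonds reach a C8-N4 bond order of 1.90 and an N9-N7 bond order of 2.51. Of the two nitrogens that leave, the calculation places N7 with a charge of -0.21 e at the reactant end of the path and N7 with a charge of -0.05 e at the transition state. Its partner has N9 with a charge of -0.10 e at the reactant end of the path and N9 with a charge of -0.04 e at the transition state. Counted as progress, C8-N7 has made 60% of its change in bond order, and N1-N9 has made 76% of its change in bond order. The forecast that C8-N7 would run a little ahead of N1-N9 does not hold: N1-N9 leads. On average the two breaking bonds stand at 68% of their change in bond order. The blind forecast that the transition state would be central does not hold: the saddle point is late.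

The energies remain. Energies are given in free energy (low modes after Grimme, 1 M) at ωB97M-V/def2-TZVP//B3LYP-D3(BJ)/def2-SVP in the gas phase, unless something else is named, and a barrier is counted from the minimum at the reactant end of the path. Across the whole step the calculation has a reaction energy in free energy (low modes after Grimme, 1 M) between the minima at the two ends of the path at ωB97M-V/def2-TZVP//B3LYP-D3(BJ)/def2-SVP in the gas phase that comes to 12.9 kcal/mol. Two continuum treatments of the medium come next. Going from the gas phase to the SMD (solvation model based on density) continuum model of acetonitrile at B3LYP-D3(BJ)/def2-SVP, in electronic energy, raises the barrier, counted from the minimum at the reactant end of the path, by 1.5 kcal/mol. Going from the gas phase to the SMD (solvation model based on density) continuum model of toluene at B3LYP-D3(BJ)/def2-SVP, in electronic energy, raises the barrier, counted from the minimum at the reactant end of the path, by 1.2 kcal/mol. The height of the climb itself is the final item. On the geometries optimised at B3LYP-D3(BJ)/def2-SVP, the saddle point's and those of the minima on both sides, the barrier in free energy (low modes after Grimme, 1 M) above the minimum at the reactant end of the path in the gas phase comes to 35.2 kcal/mol at B3LYP-D3(BJ)/def2-SVP, 40.8 kcal/mol at M06-2X/6-311+G(d,p), 41.4 kcal/mol at PBE0-D3(BJ)/def2-TZVP, 42.8 kcal/mol at ωB97X-D/def2-TZVP and 42.7 kcal/mol at ωB97M-V/def2-TZVP. The blind forecast of 39.0 kcal/mol for the barrier in free energy (low modes after Grimme, 1 M) above the minimum at the reactant end of the path at ωB97M-V/def2-TZVP//B3LYP-D3(BJ)/def2-SVP in the gas phase came out 3.7 kcal/mol too low.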